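`CC[C:6]#[N+:4][N-:7]C.CO/[CH:2]=[CH:5]/C`

How high is the barrier for this step, and how far does that number differ from one level of theory to another?

Let us begin with the ring in which the bonds change, the five reacting atoms C6, N4, N7, C2 and C5 at the saddle point, and with the reaction as drawn: `CC[C:6]#[N+:4][N-:7]C.CO/[CH:2]=[CH:5]/C>>CC[C:6]1=[N:4][N:7](C)[C@@H:2](OC)[C@@H:5]1C`. On the left, C6 carries the ethyl group and is triply bonded to N4, which has a positive formal charge. N7 has the negative formal charge and carries a methyl group. In the other molecule, C2 carries the methoxy group, C5 carries a methyl group, and a double bond joins the two. On the right, C6-C5 and N7-C2 are new bonds. C5-C2 drops to a single bond, and C6-N4 is drawn double.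

As drawn, from left to right, this step is a 1,3-dipolar cycloaddition of a nitrile imine to an alkene.

The saddle point and the minima on both sides were optimised at B3LYP-D3(BJ)/def2-SVP, and every other level here is a single point on those geometries. So there are two things to ask. What barrier belongs to the level of the geometries? And what does each other level give on those same structures?

Some ground rules for the energies come in here: unless something else is named, barriers are counted from the separated molecules and given in electronic energy, in the gas phase, at B3LYP-D3(BJ)/def2-SVP. For this saddle point the calculation has a 4.9 kcal/mol barrier above the separated molecules, in electronic energy at B3LYP-D3(BJ)/def2-SVP in the gas phase. The reaction as a whole comes to a -64.8 kcal/mol reaction energy between the separate, relaxed molecules of the two sides, in electronic energy at B3LYP-D3(BJ)/def2-SVP in the gas phase.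

Now take the levels one at a time, starting with the dispersion term left out, which is B3LYP/def2-SVP. Here we meet a 13.5 kcal/mol barrier above the separated molecules, in electronic energy at B3LYP/def2-SVP//B3LYP-D3(BJ)/def2-SVP in the gas phase. At B3LYP-D3(BJ)/def2-SVP, in electronic energy, the D3(BJ) dispersion term lowers the barrier, counted from the separated molecules, by 8.6 kcal/mol. Between the two sides stands a -56.1 kcal/mol reaction energy between the separate, relaxed molecules of the two sides, in electronic energy at B3LYP/def2-SVP//B3LYP-D3(BJ)/def2-SVP in the gas phase.

Next, keep the dispersion term and exchange the basis set, which brings us to B3LYP-D3(BJ)/6-31G(d). The barrier is now a 4.4 kcal/mol barrier above the separated molecules, in electronic energy at B3LYP-D3(BJ)/6-31G(d)//B3LYP-D3(BJ)/def2-SVP in the gas phase. With B3LYP-D3(BJ)/def2-SVP as the reference, B3LYP-D3(BJ)/6-31G(d)//B3LYP-D3(BJ)/def2-SVP moves the barrier, counted from the separated molecules, by no more than 0.5 kcal/mol, in electronic energy in the gas phase: the two values count as about the same. For the reaction, this calculation returns a -65.4 kcal/mol reaction energy between the separate, relaxed molecules of the two sides, in electronic energy at B3LYP-D3(BJ)/6-31G(d)//B3LYP-D3(BJ)/def2-SVP in the gas phase.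

Three levels remain, one functional after another on a third basis set. The first is M06-2X/def2-TZVP, with a 10.7 kcal/mol barrier above the separated molecules, in electronic energy at M06-2X/def2-TZVP//B3LYP-D3(BJ)/def2-SVP in the gas phase. With B3LYP-D3(BJ)/def2-SVP as the reference, M06-2X/def2-TZVP//B3LYP-D3(BJ)/def2-SVP gives a barrier, counted from the separated molecules, that is 5.8 kcal/mol higher, in electronic energy in the gas phase. Its figure for the reaction is a -66.2 kcal/mol reaction energy between the separate, relaxed molecules of the two sides, in electronic energy at M06-2X/def2-TZVP//B3LYP-D3(BJ)/def2-SVP in the gas phase.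

Then comes PBE0-D3(BJ)/def2-TZVP, where the saddle point stands at a 7.3 kcal/mol barrier above the separated molecules, in electronic energy at PBE0-D3(BJ)/def2-TZVP//B3LYP-D3(BJ)/def2-SVP in the gas phase. With B3LYP-D3(BJ)/def2-SVP as the reference, PBE0-D3(BJ)/def2-TZVP//B3LYP-D3(BJ)/def2-SVP gives a barrier, counted from the separated molecules, that is 2.4 kcal/mol higher, in electronic energy in the gas phase. The two sides of the reaction are separated by a -68.1 kcal/mol reaction energy between the separate, relaxed molecules of the two sides, in electronic energy at PBE0-D3(BJ)/def2-TZVP//B3LYP-D3(BJ)/def2-SVP in the gas phase.

Last of all is ωB97X-D/def2-TZVP, which gives a 10.2 kcal/mol barrier above the separated molecules, in electronic energy at ωB97X-D/def2-TZVP//B3LYP-D3(BJ)/def2-SVP in the gas phase. With B3LYP-D3(BJ)/def2-SVP as the reference, ωB97X-D/def2-TZVP//B3LYP-D3(BJ)/def2-SVP gives a barrier, counted from the separated molecules, that is 5.3 kcal/mol higher, in electronic energy in the gas phase. The reaction closes the list with a -67.6 kcal/mol reaction energy between the separate, relaxed molecules of the two sides, in electronic energy at ωB97X-D/def2-TZVP//B3LYP-D3(BJ)/def2-SVP in the gas phase.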